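We put on the board the one drawing the forecaster had to think with: `c1(C(F)(F)F)nn(c(c1)C(Nc1ccc(S(=O)(=O)c2[c:7](cccc2)[CH:3]=[CH2:8])cc1)=O)C.F[C:1](F)F>>Cn1nc(cc1C(Nc1ccc(S(=O)(c2cccc[c:7]2[CH:3][CH2:8][C:1](F)(F)F)=O)cc1)=O)C(F)(F)F`. The forecaster thought at once of the trifluoromethyl radical landing on C8 and leaving a benzylic radical on C3. The step is an attack of a carbon radical on the unsubstituted end of a vinyl arene.

Let us read the drawing slowly. C8 is the methylene end of the vinyl group, C3 is its inner carbon, and C7 is the ring carbon that carries it. The sulfonyl group stands on the neighbouring ring carbon, and the amide stands on the other benzene ring. C1 is the radical carbon with its three fluorines. The new bond is C8-C1, and C8-C3 becomes a single bond.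

The forecaster reasoned that the step should be strongly exothermic, because a weak pi bond would be traded for a strong carbon-carbon bond. It thought that the fluorines on C1 would strengthen that new bond further. The forecaster judged the radical to be highly reactive and electrophilic, so it should find the pi bond with little resistance. The ortho sulfonyl group was thought to pull electron density from the vinyl group and to raise the barrier slightly. The forecaster concluded that C8 should stay open to attack. The forecaster expected an early, reactant-like transition state with the forming bond long, since the driving force would be so large. It reasoned that the electronic climb should be small and that the entropy cost of bringing the partners together would be mostly paid. Soft motions that would tighten at the transition state should add a little more, and a weak attraction between the partners should add slightly too.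

Now we turn to the calculation. Coordinates and energies were computed with the neural network potential OrbMol v2. From here on, the zero is the partners' complex, in gas-phase free energy (298 K and 1 atm, low modes after Grimme).

We write the two outer pictures on the board. In the reactant the vinyl carbon C3 and its neighbours show C8-C3 at 1.33 Å at the path's reactant end and a C3-C7 distance of 1.48 Å at the reactant end of the path. In the product we find C8-C1 measuring 1.52 Å at the end of the path, a C8-C3 distance of 1.49 Å in the path's last minimum and a C3-C7 distance of 1.41 Å at the product end.

What about the energies? For the whole step we write down a reaction energy of -40.0 kcal/mol from start to end of the path. The step faces a 4.0 kcal/mol barrier, and the blind forecast of 4.0 kcal/mol for the barrier is exactly the calculated value. The start is one located arrangement of the partners, in one conformer, which need not be the lowest.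

That leaves the transition state itself. Its vinyl group shows C8-C3 of length 1.34 Å at the saddle and a C3-C7 distance of 1.47 Å in the transition structure. The new bond appears there as a C8-C1 distance of 2.55 Å at the saddle. The forecast of 2.40 Å for C8-C1 is 0.15 Å shorter than the calculated value. The potential was trained to match ωB97M-V/def2-TZVPD.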